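`c1ccc([N-:3][N+:1]#[CH:8])cc1.C[C:4]#[C:6]c1ccco1>>C[c:4]1[n:3](-c2ccccc2)[n:1][cH:8][c:6]1-c1ccco1`

`c1ccc([N-:3][N+:1]#[CH:8])cc1.C[C:4]#[C:6]c1ccoc1>>C[c:4]1[n:3](-c2ccccc2)[n:1][cH:8][c:6]1-c1ccoc1`

Read from left to right, both reactions drawn here are of one class: each is a 1,3-dipolar cycloaddition of a nitrile imine to an alkyne.

The 2-furyl member and the 3-furyl member share one nitrile imine. In it, C8 bears a single hydrogen and is triply bonded to N1, which holds a positive formal charge. N1 is joined to N3, which holds a negative formal charge and carries a phenyl group. The partner in each reaction is an alkyne with the triple bond C4-C6, where C4 carries a methyl group and C6 a furan ring. Two bonds form in each reaction: C8-C6 and N3-C4. No bond breaks as drawn. N1-N3, C8-N1 and C6-C4 stay in place as bonds of a new ring of five atoms: C4, N3, N1, C8 and C6. The one group changed from member to member is the furyl group, and it sits directly on C6, an atom of the new bond C8-C6. In the 2-furyl member, the ring carbon attached to C6 is bonded directly to the furan oxygen. In the 3-furyl member, one further ring carbon stands between the attached carbon and that oxygen. Each product is a pyrazole with the phenyl group on N3, the methyl group on C4, hydrogen on C8, and the 2-furyl or 3-furyl group on C6. Neither product carries a formal charge.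

For either member a barrier is the height above the separated molecules; gaps of 1.0 kcal/mol or less are left uncalled; one set of geometries, from the gas phase, serves both media; all barriers here are electronic energies from one level, B3LYP-D3(BJ)/def2-SVP. In the gas phase the calculation gives 4.5 kcal/mol for the 2-furyl member and 7.4 kcal/mol for the 3-furyl member; the 2-furyl member's is the lower by 2.9 kcal/mol. In a conductor-like polarizable continuum model of acetonitrile one finds a barrier of 6.8 kcal/mol for the 2-furyl member and of 9.2 kcal/mol for the 3-furyl member: the 2-furyl member has the lower barrier, by 2.4 kcal/mol. Going from the gas phase to the conductor-like model of acetonitrile, the barrier of the 2-furyl member moves by +2.3 kcal/mol, that of the 3-furyl member by +1.8 kcal/mol: the gap (the 3-furyl member's barrier less the 2-furyl member's) goes from +2.9 kcal/mol to +2.4 kcal/mol and so moves by 0.5 kcal/mol. Across 35 counted pairs of 56 reactions in this class, barriers move by 1.8 kcal/mol in the median, gaps by 0.5 kcal/mol, each taken without its sign; in eight of ten pairs the gap moves by 0.8 kcal/mol at most; counted over the 20 pairs whose gap is called in the gas phase: the same order in the conductor-like model of acetonitrile in 15, the other order in none, too close to call in 5; the count takes in this pair too. Should a further pair of this class come up, what the gap is in the gas phase serves as the estimate in the conductor-like model of acetonitrile, and eight of ten stay within 0.8 kcal/mol of that; a single barrier is another matter: its median move, 1.8 kcal/mol, is at least twice the gap's, 0.5 kcal/mol; none of these numbers says how accurate the continuum model is. The gap of this pair moves by 0.5 kcal/mol, which lies within the 0.8 kcal/mol that covers eight cases of ten; the pair's order holds: the 2-furyl member has the lower barrier in the gas phase and in the conductor-like model of acetonitrile.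

How often such an estimate holds was counted on some computed cases of the class; for further cases it may hold less often.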